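A forecaster seeing the two structures would look first at which ends of the molecules must meet. The reaction as drawn is `C=CC[N+:1](=[CH2:3])[O-:9].C1C[CH:2]=[CH:7]O1>>C=CC[N:1]1[CH2:3][C@H:7]2OCC[C@H:2]2[O:9]1`. As drawn, from left to right, this step is a 1,3-dipolar cycloaddition of a nitrone to an alkene. Partner A is `C=CC[N+:1](=[CH2:3])[O-:9]`, which bears N1, C3 and O9, and partner B is `[CH:2]1=[CH:7]OCC1`, which bears C2 and C7. In partner A, N1 bears a formal positive charge and O9 a formal negative charge, and N1 also carries an allyl group whose double bond stays untouched in the product. In partner B, the ring has five atoms, its oxygen is bonded to C7, and C2 is the other carbon of the double bond. C3-C7 and O9-C2 form, while C3-N1 and C7-C2 each drops to a single bond. A new ring of five atoms closes on the old one.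

The forecaster reasoned that C3 should be the electrophilic end of the dipole and O9 its nucleophilic end. It thought that the ring oxygen would push electron density onto C2 and that C7 would stabilise positive charge. The forecaster concluded that pairing C3 with C7 and O9 with C2 would leave the polarised ends mismatched. The forecaster inferred that neither forming bond would have a clear electronic reason to run ahead of the other; the transition state should be central. The carbon ends were expected to overlap better, and C3-C7 should therefore be slightly shorter than O9-C2. On the barrier, the forecaster judged that the unsubstituted carbon C3 would be reactive and that partner B would be a good partner. It reasoned that the mismatched orientation would forgo the best orbital pairing and push the barrier upward.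

In the calculation, the path runs in one stage. The optimised structure has a C3-C7 distance of 2.17 Å at the transition state. The forecast of 2.20 Å for C3-C7 turned out 0.03 Å too long, which counts as a hit. The other forming bond shows an O9-C2 distance of 2.14 Å. The forecast of 2.27 Å for O9-C2 turned out 0.13 Å too long, which counts as a hit. The finished ring has a C3-C7 distance of 1.55 Å at the product end of the path and an O9-C2 distance of 1.44 Å.

How far have the bonds come at this point? The bond orders are of Wiberg's kind, in the IAO basis and the charges are IAO charges, at B3LYP-D3(BJ)/def2-SVP. The bonds already present in the two partners show a C3-N1 bond order of 1.35 at the transition state, a C7-C2 bond order of 1.46 and an N1-O9 bond order of 1.22. The forming bonds stand at a C3-C7 bond order of 0.39 and an O9-C2 bond order of 0.33. C3-C7 has covered 40% of the way to its product bond order, and O9-C2 has covered 35% of the way to its product bond order. The two forming bonds have made 38% of their change in bond order on average. The blind forecast that the transition state would be central does not hold: this is an early transition state.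

The orbitals of the separate partners come next. Partner A has the HOMO of partner A at -6.1 eV at B3LYP-D3(BJ)/def2-SVP and the LUMO of partner A at -0.7 eV at B3LYP-D3(BJ)/def2-SVP. Partner B has the HOMO of partner B at -5.8 eV at B3LYP-D3(BJ)/def2-SVP and the LUMO of partner B at 0.8 eV at B3LYP-D3(BJ)/def2-SVP. The gap from the HOMO of partner B to the LUMO of partner A at B3LYP-D3(BJ)/def2-SVP, 5.1 eV, is smaller than the gap from the HOMO of partner A to the LUMO of partner B at B3LYP-D3(BJ)/def2-SVP, 6.9 eV. Between the two partners, partner B has given up 0.05 e of charge at the transition state, and partner A has taken up 0.05 e of charge at the transition state.

Energies remain. Unless something else is named, barriers are counted from the separated molecules and given in electronic energy, in the gas phase, at ωB97M-V/def2-TZVP//B3LYP-D3(BJ)/def2-SVP. The first question is the cost of deforming each partner. The electronic distortion energy of partner B at B3LYP-D3(BJ)/def2-SVP in the gas phase, 8.6 kcal/mol, is smaller than that of partner A, 15.3 kcal/mol. Set against this stands an electronic interaction energy of -15.6 kcal/mol between the two distorted partners at the transition state at B3LYP-D3(BJ)/def2-SVP in the gas phase. The whole step comes out with a reaction energy of -38.0 kcal/mol at ωB97M-V/def2-TZVP//B3LYP-D3(BJ)/def2-SVP in the gas phase, in electronic energy, between the separate, relaxed molecules of the two sides. For the climb, one computed value is an 8.2 kcal/mol barrier at B3LYP-D3(BJ)/def2-SVP in the gas phase, in electronic energy, above the separated molecules. Counted by the convention named above, the calculation gives a 13.6 kcal/mol barrier at ωB97M-V/def2-TZVP//B3LYP-D3(BJ)/def2-SVP in the gas phase, in electronic energy, above the separated molecules. The blind forecast of 17.0 kcal/mol for the barrier in electronic energy above the separated molecules at ωB97M-V/def2-TZVP//B3LYP-D3(BJ)/def2-SVP in the gas phase turned out 3.4 kcal/mol too high.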